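On the left of the arrow in `C1CCC([C:6]([CH2:2][O:7][CH:5]=[CH2:4])=[CH2:8])C1>>C1CCC([C:6](=[CH2:2])[CH2:8][CH2:4][CH:5]=[O:7])C1` stands an ether oxygen, O7, with a vinyl group on one side and an allylic methylene on the other. C5 is the vinyl carbon bonded to O7, and C4 is its terminal methylene. C2 is the methylene on the other side of O7, and it is joined to C6, an alkene carbon that carries a cyclopentyl ring and the terminal methylene C8. Read from end to end, C4, C5, O7, C2, C6 and C8 make a chain of six atoms with a double bond at each end, which is the layout of an allyl vinyl ether. A synthetic chemist sees a Claisen rearrangement there.

The two methylene ends, C4 and C8, are the atoms to be joined, so C4-C8 forms. On the right of the arrow O7 has lost its bond to C2, so O7-C2 breaks. The rest of the chain rearranges its bonds: C5-O7 rises to a double bond and gives an aldehyde, C4-C5 drops to a single bond, C2-C6 rises to a double bond, and C6-C8 drops to a single bond. C2 ends up as the terminal methylene of a new alkene at C6, and C4 and C8 now form a two-carbon link between that alkene carbon and the aldehyde carbon C5. The cyclopentyl ring, five carbons, stays on C6 and takes part in none of these changes. Nothing is added or lost, so the product is an isomer of the reactant. At the saddle point the six reacting atoms form a ring with a boat shape. What does it cost to reach that saddle point?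

No structure was relaxed in a solvent: each number there rests on single points at the gas-phase geometries and is set against the gas phase; energies are electronic, at B3LYP-D3(BJ)/def2-SVP, the barrier counted from the minimum at the reactant end of the path; 0.5 kcal/mol or less counts as about the same. The calculation finds a barrier of 31.7 kcal/mol in the gas phase for this rearrangement. For acetonitrile, the conductor-like model lowers the barrier by 1.8 kcal/mol; SMD lowers it by 1.6 kcal/mol. C6 carries the cyclopentyl ring in the reactant and in the product alike. For toluene, the conductor-like model lowers the barrier by 0.9 kcal/mol; SMD lowers it by 1.1 kcal/mol. O7 is the only heteroatom in the drawn structures. Acetonitrile leaves the barrier 0.9 kcal/mol below where toluene leaves it, both in the conductor-like model. By charge is meant the IAO charge. The labelled atoms are the vinyl carbons C4 and C5, the oxygen O7, the methylene C2, the alkene carbon C6 and its methylene C8: C4-C8 forms, O7-C2 breaks, C5-O7 rises to a double bond, C2-C6 rises to a double bond, C4-C5 drops to a single bond and C6-C8 drops to a single bond. At the transition state the labelled atoms bear about as much charge, signs aside, as at the reactant end of the path. Of every 100 steps computed alike whose labelled atoms bear about as much charge, signs aside, at the transition state, acetonitrile in the conductor-like model lowers the barrier in 51, leaves it about the same in 33 and raises it in 16: this step is one of the 51 with the lower barrier; in SMD acetonitrile lowers this step's barrier.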